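`CC[c:5]1o[cH:9][cH:6][cH:7]1.[CH2:1]=[CH2:8]`

What sits on the reacting atoms? In all four members a furan ring meets ethylene, `[CH2:1]=[CH2:8]`, and the group that varies stands directly on C5, one of the two ring carbons that take up a new bond. The ring oxygen lies next to C5, and on its other side stands C9, which bears only hydrogen. The ethyl member starts from `CC[c:5]1[cH:7][cH:6][cH:9]o1`, the acetamido member from `CC(=O)Nc1ccco1`, the phenyl member from `c1ccc(-c2ccco2)cc1` and the methylthio member from `CSc1ccco1`.

Which bonds change? The same ones in every member: C5-C1 and C9-C8 form, C7-C6 rises to a double bond, and C5-C7, C6-C9 and C1-C8 each drop to a single bond. The reacting atoms make a ring of six atoms at the transition state. Labelled in full, the ethyl member runs `CC[c:5]1o[cH:9][cH:6][cH:7]1.[CH2:1]=[CH2:8]>>CC[C@:5]12O[C@H:9]([CH:6]=[CH:7]1)[CH2:8][CH2:1]2`.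

What separates the members? The atom through which the group joins C5 is the plain difference. Ethyl and phenyl both join through carbon, the first through a saturated carbon and the second through a carbon of a benzene ring. Acetamido joins through a nitrogen that also carries a carbonyl, and methylthio joins through sulfur.

What order might the barriers take? From the structures alone the forecaster expected that the barriers would rise from the methylthio member through the acetamido and ethyl members to the phenyl member. The forecaster reasoned that the sulfur lone pair would conjugate only weakly with the furan in the reactant and that it would support the partly radical character building at C5. The forecaster judged that the nitrogen would activate the diene in a muted way because its lone pair would be shared with the carbonyl, and that the barrier would still sit below that of an alkyl group. The ethyl group should act as the neutral reference in third place. The forecaster expected that the phenyl group would lose its conjugation with the furan as C5 turned tetrahedral, and that its size would hinder ethylene at that carbon.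

How high are the barriers, then? What follows is electronic energy at ωB97M-V/def2-TZVP on geometries from B3LYP-D3(BJ)/def2-SVP in the gas phase wherever nothing else is named, with each barrier counted from the separated molecules. On their sequence, the blind forecast that the barriers would rise in the order the methylthio member, the acetamido member, the ethyl member and the phenyl member stays open: the calculation does not settle it: in rising order of the barrier in electronic energy above the separated molecules at ωB97M-V/def2-TZVP//B3LYP-D3(BJ)/def2-SVP in the gas phase: the acetamido member, 22.5 kcal/mol, and the ethyl member, 22.7 kcal/mol, and the phenyl member, 23.0 kcal/mol, and the methylthio member, 23.3 kcal/mol, about the same. The series as a whole spans a range of 0.8 kcal/mol between the lowest and the highest value of the barrier in electronic energy above the separated molecules at ωB97M-V/def2-TZVP//B3LYP-D3(BJ)/def2-SVP in the gas phase in the series.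

Does the reaction energy change from member to member along with the barrier? Ring closure comes with a reaction energy for the ethyl member of -15.8 kcal/mol in electronic energy between the separate, relaxed molecules of the two sides at ωB97M-V/def2-TZVP//B3LYP-D3(BJ)/def2-SVP in the gas phase. Next stands a reaction energy for the acetamido member of -17.4 kcal/mol in electronic energy between the separate, relaxed molecules of the two sides at ωB97M-V/def2-TZVP//B3LYP-D3(BJ)/def2-SVP in the gas phase. Then comes a reaction energy for the phenyl member of -13.3 kcal/mol in electronic energy between the separate, relaxed molecules of the two sides at ωB97M-V/def2-TZVP//B3LYP-D3(BJ)/def2-SVP in the gas phase. Beside these stands a reaction energy for the methylthio member of -16.7 kcal/mol in electronic energy between the separate, relaxed molecules of the two sides at ωB97M-V/def2-TZVP//B3LYP-D3(BJ)/def2-SVP in the gas phase.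

Now the distances at the saddle point, starting with the bond to the carbon that carries the group. In rising order of the length of C5-C1 at the transition state: the ethyl member, 2.14 Å; the acetamido member, 2.18 Å, and the methylthio member, 2.18 Å, and the phenyl member, 2.18 Å, about the same. And how does that bond compare with its partner within each member? C5-C1 at the transition state of the ethyl member, 2.14 Å, and C9-C8, 2.12 Å, are about the same. Next, C5-C1 at the transition state of the acetamido member, 2.18 Å, is longer than C9-C8, 2.08 Å, and C5-C1 at the transition state of the phenyl member, 2.18 Å, is longer than C9-C8, 2.04 Å. Then C9-C8 at the transition state of the methylthio member, 2.09 Å, is shorter than C5-C1, 2.18 Å.

The distances leave the bond orders still to ask about. Bond orders are Wiberg bond orders in the IAO basis, at B3LYP-D3(BJ)/def2-SVP. Evenness goes by the synchronicity, and the saddle points carry a synchronicity of 0.98 at the transition state of the ethyl member and a synchronicity of 0.92 at the transition state of the acetamido member. Beside them stand a synchronicity of 0.91 at the transition state of the phenyl member and a synchronicity of 0.94 at the transition state of the methylthio member. C9-C8 and C5-C1 are about equally far along at the transition state of the ethyl member.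

How far has the joining come at the saddle point? The two forming bonds have made 45% of their change in bond order on average at the transition state of the ethyl member, and the two forming bonds have made 45% of their change in bond order on average at the transition state of the acetamido member. The two forming bonds have made 46% of their change in bond order on average at the transition state of the phenyl member, and the two forming bonds have made 45% of their change in bond order on average at the transition state of the methylthio member. Along the path, the transition state is central in all four members.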